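`C/[N+:4]([O-:9])=[CH:1]/C#N.CS(=O)(=O)[C:2]#[N:7]>>CS(=O)(=O)[C:2]1=[N:7][C@@H:1](C#N)[N:4](C)[O:9]1`

`C/[N+:4]([O-:9])=[CH:1]/C1CC1.CS(=O)(=O)[C:2]#[N:7]>>CS(=O)(=O)[C:2]1=[N:7][C@H:1](C2CC2)[N:4](C)[O:9]1`

Each of the two reactions drawn here, read from left to right, is a 1,3-dipolar cycloaddition of a nitrone to a cyano group.

One group is swapped and nothing else: the cyano member has a cyano group on C1 of the nitrone, and the cyclopropyl member has a cyclopropyl ring on that same carbon. The rest of the drawing is common to both. In the nitrone, C1 carries one hydrogen and is double-bonded to N4; N4 carries a methyl group and the positive charge; O9, on N4, carries the negative charge. The partner is one molecule in both reactions: a methylsulfonyl group on C2, with C2 triple-bonded to N7. Two bonds form: C1-N7 and O9-C2. Neither reaction breaks a bond outright. C1-N4 drops to a single bond, and N7-C2 ends as a double bond. The swapped group stands directly on a reacting atom: C1 gains the new bond to N7. Each product is a ring of five atoms, running O9, N4, C1, N7, C2. In it C2 holds the methylsulfonyl group and its double bond to N7, N4 holds the methyl group, and C1 is a stereocentre bearing one hydrogen and the cyano group or the cyclopropyl ring. Both formal charges are gone in the products.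

One set of geometries, from B3LYP-D3(BJ)/def2-SVP, serves both levels; which barrier is the lower is said only for gaps over 1.0 kcal/mol; for either member a barrier is the height above the separated molecules; electronic energy and the gas phase hold for every barrier here.

At M06-2X/def2-TZVP one finds a barrier of 11.1 kcal/mol for the cyano member and of 4.3 kcal/mol for the cyclopropyl member; the cyclopropyl member's is the lower by 6.8 kcal/mol.

For the cyano member the barrier at ωB97M-V/def2-TZVP is 10.2 kcal/mol, for the cyclopropyl member it is 3.1 kcal/mol: the cyclopropyl member has the lower one, by 7.1 kcal/mol.

From M06-2X/def2-TZVP to ωB97M-V/def2-TZVP the cyano member's barrier moves by -0.9 kcal/mol and the cyclopropyl member's by -1.2 kcal/mol; with its sign, as the cyclopropyl member's barrier less the cyano member's, the gap reads -6.8 kcal/mol and then -7.1 kcal/mol: a move of 0.3 kcal/mol.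

Over 46 counted pairs, made of 40 reactions of this class, 1.3 kcal/mol is the median size of a barrier's move and 0.3 kcal/mol that of a gap's; eight of ten gaps move by 0.5 kcal/mol or less; where the gap is called at M06-2X/def2-TZVP, in 31 pairs, the order holds at ωB97M-V/def2-TZVP in 29, turns in none and is too close to call in 2; the count holds this pair too.

Where a further pair of the class comes in, the gap at ωB97M-V/def2-TZVP is estimated as the gap at M06-2X/def2-TZVP, plus or minus 0.5 kcal/mol in eight cases of ten; the barriers themselves move at least twice as far: 1.3 kcal/mol in the median against 0.3 kcal/mol; what is counted is how the change of level carries through a pair, not the error of either level.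

The gap of this pair moves by 0.3 kcal/mol, which lies within the 0.5 kcal/mol of eight in ten; and the order stands: the lower barrier is the cyclopropyl member's at M06-2X/def2-TZVP and at ωB97M-V/def2-TZVP.

How often such an estimate holds was counted on some computed cases of the class; for further cases it may hold less often.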